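What can anyone know before a calculation is run? A forecaster had the two structures, the bonds that change, the level and the medium in front of it. Every number stayed hidden from it: each energy, each length and each bond order. What it could read was the drawing. The step, as drawn, runs `Br[C:2]#[N+:8][O-:3].CC(C)[C:9](C)=[CH2:5]>>CC(C)[C@@:9]1(C)[C:2](Br)=[N:8][O:3][CH2:5]1`. As drawn, from left to right, this step is a 1,3-dipolar cycloaddition of a nitrile oxide to an alkene. Partner A is `[O-:3][N+:8]#[C:2]Br`, which bears C2, O3 and N8, and partner B is `[CH2:5]=[C:9](C)C(C)C`, which bears C5 and C9. Reading the labels, C2 carries the bromine and is triple-bonded to N8, which carries O3. C9 carries a methyl and an isopropyl group and is double-bonded to the methylene end C5. Two bonds form, C2-C9 and O3-C5, and a ring of five atoms closes. C9-C5 drops to a single bond, and C2-N8 is drawn double in the product.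

Three things then have to be settled: how long the forming bonds are at the saddle point, how far along that point lies, and how high it stands. From the structures alone, the reasoning went as follows. The forecaster reasoned that the two alkyl substituents would let partner B push electrons into partner A. It expected the bromine on C2 to make partner A a somewhat better acceptor, which should lower the barrier. The forecaster judged that the groups on C9 would add some cost, and it guessed a figure for the barrier from the complex on those grounds. The forecaster reasoned that the carbon-carbon bond would be the stronger of the two new bonds and would carry the main electron flow. It expected that bond to be the more advanced one at the saddle point, with the carbon-oxygen bond lagging a bit. The forecaster thought that the groups on C9 would keep the carbon-carbon bond from advancing too far. Both forming bonds should stay long against their final values, and the alkene should be only partly pyramidalized, so the transition state should be early.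

What does the path itself look like? The path runs in one stage. How far apart are the atoms of the new carbon-carbon bond at the top of it? The optimised structure has C2-C9 at 2.30 Å at the transition state. The forecast of 2.20 Å for C2-C9 came out 0.10 Å too short, which counts as a hit. And the atoms of the carbon-oxygen bond? The same structure has O3-C5 at 2.36 Å. The forecast of 2.35 Å for O3-C5 came out 0.01 Å too short, which counts as a hit. How short must these bonds become? The path ends with C2-C9 at 1.52 Å at the product end of the path and O3-C5 at 1.44 Å.

A distance between atoms leaves one thing open: how much bond exists across it. Bond orders are Wiberg bond orders in the IAO basis and charges are IAO charges, at B3LYP-D3(BJ)/def2-SVP. For the new bonds, the bond order of C2-C9 at the transition state, 0.25, and that of O3-C5, 0.21, are about the same. The bonds that the partners brought along stand at a bond order of 2.06 for C2-N8 at the transition state, a bond order of 1.64 for C9-C5 and a bond order of 1.41 for O3-N8. How far does that place the saddle point on the way to the product? The two forming bonds have made 24% of their change in bond order on average. The blind forecast that the transition state would be early holds: the saddle point is early.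

That leaves the energies, and their convention has to be fixed before any of them can be read. Unless something else is named, an energy here is an electronic energy at ωB97X-D/def2-TZVP on geometries from B3LYP-D3(BJ)/def2-SVP in the gas phase and a barrier is counted from the complex of the two partners. Where does the path finish? The calculation arrives at a reaction energy that comes to -49.1 kcal/mol between the minima at the two ends of the path, in electronic energy at ωB97X-D/def2-TZVP//B3LYP-D3(BJ)/def2-SVP in the gas phase. What is paid on the way up, and by whom? The electronic distortion energy of partner B at B3LYP-D3(BJ)/def2-SVP in the gas phase, 4.9 kcal/mol, is smaller than that of partner A, 16.5 kcal/mol. Set against that payment is an electronic interaction energy of -14.8 kcal/mol between the two distorted partners at the transition state at B3LYP-D3(BJ)/def2-SVP in the gas phase. The 16.5 kcal/mol of electronic energy to distort partner A, the 4.9 kcal/mol of electronic energy to distort partner B and the electronic interaction energy of -14.8 kcal/mol between them add up to the barrier of 6.6 kcal/mol in electronic energy above the separated molecules at B3LYP-D3(BJ)/def2-SVP in the gas phase. One height remains to be asked for, the one counted from the complex. The calculation gives a barrier of 17.2 kcal/mol above the complex of the two partners, in electronic energy at ωB97X-D/def2-TZVP//B3LYP-D3(BJ)/def2-SVP in the gas phase. The blind forecast of 13.0 kcal/mol for the barrier in electronic energy above the complex of the two partners at ωB97X-D/def2-TZVP//B3LYP-D3(BJ)/def2-SVP in the gas phase came out 4.2 kcal/mol too low.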